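In this case an aldehyde group and a three-membered ring are joined through a single methylene unit. With labels, the reactant is `O=[CH:7][CH2:8][CH:4]1CC1`. The aldehyde carbon is C7, which carries the oxygen and one hydrogen. Its neighbour C8 is the methylene carbon with two hydrogens, and C8 is bonded to C4, the ring carbon that carries the single hydrogen H4. The other two ring carbons bear no label; they are bonded to C4 and to each other on both sides of the arrow.

The reaction as drawn is `O=[CH:7][CH2:8][CH:4]1CC1>>C1C[C:4]1=[CH2:8].O=[CH2:7]`. One molecule gives two: `[CH2:8]=[C:4]1CC1`, where C4 stands doubly bonded to C8 and the ring is still in place, and `[CH2:7]=O`, where C7 keeps its oxygen and now carries the former H4 beside its own hydrogen. Reading across the arrow, C7-H4 forms and C4-H4 breaks, so that H4 passes from one carbon to the other. C7-C8 breaks, and this is the bond that separates the two fragments. C8-C4 rises to a double bond. The carbon-oxygen double bond is drawn alike on both sides. Two bonds break, then, and one forms, all among the atoms C7, C8, C4 and H4, and these four make up the ring of the transition state.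

That much the structures give. What they leave open is a set of questions about the path. How high is this transition state? Where does it lie along the stretch in which the bonds change? Do the bonds change together, or one after the other? How many stages does the path have? And how do the two fragments stand in energy against the reactant?

Throughout, barriers are counted from the minimum at the reactant end of the path; unless something else is named they are given in electronic energy, in the gas phase, at B3LYP-D3(BJ)/def2-SVP, and the charges are IAO charges and the bond orders are of Wiberg's kind, in the IAO basis.

Along the path, the atoms to watch are H4, C4 and C7, together with the link from C7 to C8. 49% into the stretch of the path in which the bonds change, the electronic energy at B3LYP-D3(BJ)/def2-SVP in the gas phase stands at 82.5 kcal/mol above the minimum at the reactant end of the path; C7-H4 is 1.31 Å long (bond order 0.50), C4-H4 is 1.51 Å long (0.34), C7-C8 is 1.80 Å long (0.66).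

The next matter is the top of the climb. Its height is a barrier of 84.2 kcal/mol in electronic energy above the minimum at the reactant end of the path at B3LYP-D3(BJ)/def2-SVP in the gas phase, beside a barrier of 86.4 kcal/mol in electronic energy above the minimum at the reactant end of the path at ωB97M-V/def2-TZVP//B3LYP-D3(BJ)/def2-SVP in the gas phase.

Where does that maximum stand in the stretch of bond change? The transition state lies at 54% of the stretch of the path in which the bonds change, and judged by how far the bond changes have come, the transition state is late.

Do the three bonds change together, or one after the other? C4-H4 reaches half of its change at 44% of the stretch of the path in which the bonds change, C7-H4 reaches half of its change at 47% of that stretch, and C7-C8 reaches half of its change at 58% of that stretch. At the saddle point itself, the comparison runs against the bond that separates the fragments. At the transition state, C7-H4 is further along than C7-C8, and at the transition state, C4-H4 is further along than C7-C8. As for stages, the path has a single stage.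

Past the saddle point, the same three bonds are the ones to read once more, this time toward the close of the stretch. 95% into the stretch of the path in which the bonds change, the electronic energy at B3LYP-D3(BJ)/def2-SVP in the gas phase stands at 56.7 kcal/mol above the minimum at the reactant end of the path; C7-H4 is 1.12 Å long (bond order 0.89), C4-H4 is 2.17 Å long (0.01), C7-C8 is 2.21 Å long (0.16). At 95% of that stretch the path is not yet at its end: the energy there lies 20.0 kcal/mol above the minimum at the product end of the path. The calculation gives a 36.7 kcal/mol reaction energy in electronic energy between the minima at the two ends of the path at B3LYP-D3(BJ)/def2-SVP in the gas phase.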